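A: How high is the barrier for this turn?

B: Start with the drawing. `ClC(Cl)([c:8]1[n:2]([n:3]c(n1)C(=O)OCC)-[c:6]1[c:4]([Cl:5])cc(c[cH:1]1)Cl)[Cl:7]` The five-membered ring holds N2, N3 and a third nitrogen, with C8 between that third nitrogen and N2. C8 carries a trichloromethyl group, and Cl7 is one of its chlorines. The ring carbon on the far side of N3 carries an ethyl ester. N2-C6 ties this ring to a six-membered aromatic ring, which has Cl5 on C4, H1 on C1 and a further chlorine on the carbon opposite C6.

A: What kind of motion is this?

B: No bond forms or breaks: this is a rotation around the bond between two aromatic rings, by way of the flat form.

A: What stands beside that bond?

B: Of the four atoms beside the axis, C4 bears a chlorine, C1 bears a hydrogen, C8 bears a branched alkyl carbon and N3 is bare.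

A: Where do the figures come from?

B: The neural network potential OrbMol v2 gave both energies and geometries.

A: Before the figures, here is the blind forecast. The forecaster saw the trichloromethyl group on C8 and Cl5 on C4 as the groups that mattered most at the moving bond. With the trichloromethyl group unable to share a plane with the phenyl ring, the forecaster placed the rings almost perpendicular at the start, and judged conjugation across the bond too weak to compete. The forecaster allowed a small tilt from a right angle for the asymmetry between the sides. This flat form seemed the easier of the possible pair, as the trichloromethyl group met H1 instead of Cl5, although its chlorines straddling H1 remained tight against it. Cl5 pressing on the lone pair of N3 counted as a smaller cost, and angle splaying, out-of-plane bending and regained conjugation were thought to relieve part of the strain. The forecaster settled on a moderate barrier.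

B: Now the calculation. The angle between the two ring planes goes from about 80° before the turn to 0° in the transition structure and to about 80° after the turn. The forecast of 80° for the twist at the start met the computed value.

A: Which atoms meet at the top?

B: At the transition state C8 faces C1 and N3 faces C4. The torsion angle C8-N2-C6-C4 measures 180° in the transition structure.

A: How tight do those contacts get?

B: At the transition state, where C8 meets C1, Cl7···H1 is down to 2.42 Å. Where N3 passes C4, N3···Cl5 closes to 2.78 Å at the saddle point.

A: Does the axis itself change?

B: At the saddle point N2-C6 stands at 1.44 Å; it is 1.43 Å before the turn and 1.43 Å after the turn. The angle N2-C6-C1 stays at 120° throughout.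

A: What stands behind the energies?

B: The potential mimics ωB97M-V in def2-TZVPD.

A: Which scale do they sit on?

B: Barriers start from the first minimum, in gas-phase electronic energy.

A: And the answer to my opening question?

B: The computation yields a climb of 16.4 kcal/mol to the saddle point. The path was traced from a single initial conformer.

A: How did the forecast of the barrier fare?

B: The guess for the barrier, 9.5 kcal/mol, ended up 6.9 kcal/mol too low.

A: How do the two ends compare?

B: End minus start is 0.0 kcal/mol, too little to call one the lower.

A: Does anything remain open?

B: The passage with C8 facing C4 was not computed.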